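`C[c:8]1[cH:2][cH:7]c(=O)o[cH:9]1.C1CC1[C:1]#[CH:3]>>C[C:8]1=[CH:2][C@@H:7]2C(=O)O[C@H:9]1[CH:3]=[C:1]2C1CC1`

`C[c:8]1[cH:2][cH:7]c(=O)o[cH:9]1.FC(F)(F)[C:1]#[CH:3]>>C[C:8]1=[CH:2][C@@H:7]2C(=O)O[C@H:9]1[CH:3]=[C:1]2C(F)(F)F`

One class holds both reactions shown: taken from left to right as drawn, either one is a Diels-Alder reaction of a 2-pyrone with an alkyne.

The single change between the two structures is the group on C1: a cyclopropyl group in the cyclopropyl member, a trifluoromethyl group in the trifluoromethyl member. On the left-hand side of each reaction stand two molecules: the same methyl-substituted pyrone, a six-membered ring, and a terminal alkyne whose triple bond joins C1 and C3, with a hydrogen on C3 and the varied group on C1. On the right-hand side stands one molecule, a bicyclic lactone in which the bridgeheads C7 and C9 are joined by three bridges of two atoms each. The right-hand side has two bonds that the left-hand side lacks: C7-C1 and C9-C3 form. In the ring, the double bonds C7-C2 and C8-C9 drop to single bonds, and C2-C8 rises to a double bond. The triple bond C1-C3 drops to a double bond. The varied group sits directly on C1 on both sides, and C1 is itself an atom whose bonds change: an alkyne carbon on the left-hand side, an alkene carbon bonded to the bridgehead C7 on the right-hand side.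

Neither kind of energy has structures of its own: structures and harmonic frequencies are those of B3LYP-D3(BJ)/def2-SVP; right-hand side less left-hand side, taken between the separate, relaxed molecules of the two sides: that is either member's reaction energy; what is compared throughout is the reaction energy at B3LYP-D3(BJ)/def2-SVP in the gas phase; lower means further towards the negative; at 1.0 kcal/mol or less apart, two reaction energies are too close to call; each free energy is that of ideal gases at 1 atm and 298.15 K; a product that is one molecule has less free motion than the two reactants had, and only the free energy counts that loss of entropy.

In electronic energy the reaction energy of the cyclopropyl member is -38.7 kcal/mol and that of the trifluoromethyl member -45.9 kcal/mol: a difference of 7.2 kcal/mol, and the trifluoromethyl member lies lower.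

The cyclopropyl member's reaction energy in free energy amounts to -21.0 kcal/mol, the trifluoromethyl member's to -28.5 kcal/mol, so that the trifluoromethyl member lies 7.5 kcal/mol lower.

On paper, the trifluoromethyl member's reaction forwards and the cyclopropyl member's backwards add up to an exchange, whose energy is the trifluoromethyl member's reaction energy less the cyclopropyl member's.

The shifts from electronic energy to free energy are +17.7 kcal/mol (the cyclopropyl member) and +17.4 kcal/mol (the trifluoromethyl member); with its sign, the difference is -7.2 kcal/mol before and -7.5 kcal/mol after the change, 0.3 kcal/mol apart.

Within the class (533 counted pairs from 315 reactions), one reaction energy shifts by 17.9 kcal/mol and a pair's difference by 0.6 kcal/mol (median sizes); in eight pairs out of ten the difference changes by 1.9 kcal/mol at most; a lower member is named in electronic energy in 414 pairs; in free energy that member stays lower in 359, gives way in 2, and the call is too close in 53; this pair is part of that count.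

Looking ahead to the next pair of this class, carry the difference in electronic energy over unchanged; eight times out of ten the difference in free energy lies within 1.9 kcal/mol of that; the lower member stays the lower in 359 of 414 pairs that can be ranked; for a single reaction energy the median shift is 17.9 kcal/mol, two times the difference's 0.6 kcal/mol or more; whether the harmonic treatment is right in itself, these counts do not say.

Held against that rule, this pair's difference changes by 0.3 kcal/mol, within the rule's 1.9 kcal/mol; the ranking is the same both times: the trifluoromethyl member lies lower in electronic energy and in free energy.

How often such an estimate holds was counted on some computed cases of the class; for further cases it may hold less often.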